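`C[C:8](=[CH2:1])[C:9](c1ccco1)=[N+:7]=[N-:6]`

What stays the same in both reactions is the reacting chain of five atoms: the methylene end C1, then C8 with its methyl group, then C9, then the diazo nitrogens N7 and N6. The reaction of the 2-furyl member is drawn as `C[C:8](=[CH2:1])[C:9](c1ccco1)=[N+:7]=[N-:6]>>C[C:8]1=[C:9](c2ccco2)[N:7]=[N:6][CH2:1]1`, and that of the methyl member as `C[C:8](=[CH2:1])[C:9](C)=[N+:7]=[N-:6]>>C[C:8]1=[C:9](C)[N:7]=[N:6][CH2:1]1`. Reading along the drawings, the terminal nitrogen N6 reaches round to C1, and C1-N6 forms. In the same step C1-C8 and N7-C9 drop to single bonds and C8-C9 rises to a double bond. The product in each case holds a five-membered ring.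

What is changed? One group, the one on C9: a 2-furyl group in the reactant `[CH2:1]=[C:8](C)[C:9](=[N+:7]=[N-:6])c1ccco1` and a methyl group in the reactant `[CH2:1]=[C:8](C)[C:9](C)=[N+:7]=[N-:6]`. C9 is neither end of the new bond. It stands in the middle of the chain, two bonds from C1 and two bonds from N6, with C8 and N7 as its neighbours in the chain. Several questions are open. How high is the barrier in each member? What does each transition state look like at the new bond? Where does each step end?

Start with the barrier. The level here is ωB97M-V/def2-TZVP//B3LYP-D3(BJ)/def2-SVP in the gas phase and the kind of energy electronic energy, save where another is named; a barrier is measured from the reactant at its lowest located minimum. Setting the two members side by side, going from the methyl member to the 2-furyl member lowers the barrier in electronic energy above the reactant at its lowest located minimum at ωB97M-V/def2-TZVP//B3LYP-D3(BJ)/def2-SVP in the gas phase by 1.2 kcal/mol, from 26.0 kcal/mol to 24.8 kcal/mol.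

Does the change on C9 show at the forming bond? The bond to look at is C1-N6, the one that the drawing marks as new. Bond orders are Wiberg bond orders in the IAO basis, at B3LYP-D3(BJ)/def2-SVP. The two members are about the same in the C1-N6 distance and the share of its change in bond order that C1-N6 has made, all at the transition state. And where on the path does each saddle point stand? The transition state is early in both members.

Where does each step end? In the drawn products the group on C9 sits on a ring carbon, with C8-C9 as a double bond of the ring and N7 as the next ring atom. In the calculation, the reaction energy in electronic energy between the reactant and the product, each at its lowest located minimum at ωB97M-V/def2-TZVP//B3LYP-D3(BJ)/def2-SVP in the gas phase for the methyl member, -16.3 kcal/mol, is higher than that for the 2-furyl member, -17.9 kcal/mol.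

How far does the gap between the barriers hang on the method? A second reading of the barriers comes from the method that gave the optimised structures, and there the barrier in electronic energy above the reactant at its lowest located minimum at B3LYP-D3(BJ)/def2-SVP in the gas phase for the 2-furyl member, 22.6 kcal/mol, is lower than that for the methyl member, 25.7 kcal/mol.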